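`C[S@:3]([CH2:9][C:6](C=O)=[CH2:7])=[O:4]>>C[S:3][O:4][CH2:7][C:6](C=O)=[CH2:9]`

`C[S@:3]([CH2:9][C:6](c1cccc(C(F)(F)F)c1)=[CH2:7])=[O:4]>>C[S:3][O:4][CH2:7][C:6](c1cccc(C(F)(F)F)c1)=[CH2:9]`

The pair shown is made of two reactions of a single class: each time, from left to right as drawn, a [2,3]-sigmatropic rearrangement of an allylic sulfoxide or selenoxide (the Mislow-Evans type).

One group separates the two structures: the group on C6, which is a formyl group in the formyl member and a 3-(trifluoromethyl)phenyl group in the 3-(trifluoromethyl)phenyl member. On the left-hand side of each reaction stands an allylic sulfoxide, in which S3 carries O4 and is bonded to C9, and C7 is the terminal methylene carbon of the alkene. On the right-hand side, O4 links S3 to C7, and C9 is the terminal methylene carbon of the alkene. The left-hand side is drawn with a defined configuration at S3; the right-hand side has no stereocentre. In both members, C7-O4 is the new bond of the right-hand side, and C9-S3 is the bond that is gone. As drawn, S3-O4 drops to a single bond, C7-C6 drops to a single bond, and C6-C9 rises to a double bond. The varied group is bonded to C6 on both sides, so it stands on an atom whose bonds change, and that atom is bonded to both C7 and C9. In the formyl member, the formyl carbon is bonded directly to C6. In the 3-(trifluoromethyl)phenyl member, a ring carbon is bonded to C6, and the trifluoromethyl group stands meta to that ring carbon, two ring bonds away from it.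

Reaction energies are ranked with their signs, the more negative being the lower, and not ranked at 1.0 kcal/mol or less apart; one definition serves both members: right-hand side less left-hand side, taken between the reactant and the product, each at its lowest located minimum; only the level changes; the reaction energies stay electronic and in the gas phase; at neither level is a structure relaxed again: reactants and products stand as optimised at B3LYP-D3(BJ)/def2-SVP.

Taken at M06-2X/def2-TZVP, the reaction energy is 1.6 kcal/mol in the formyl member's case and -0.8 kcal/mol in the 3-(trifluoromethyl)phenyl member's, so that the 3-(trifluoromethyl)phenyl member lies 2.4 kcal/mol lower.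

The formyl member's reaction energy at ωB97M-V/def2-TZVP amounts to 3.5 kcal/mol, the 3-(trifluoromethyl)phenyl member's to 1.2 kcal/mol: the 3-(trifluoromethyl)phenyl member is lower in reaction energy by 2.3 kcal/mol.

Run the 3-(trifluoromethyl)phenyl member's reaction forwards and the formyl member's backwards, on paper: the energy of that exchange is the 3-(trifluoromethyl)phenyl member's reaction energy less the formyl member's.

Putting ωB97M-V/def2-TZVP in place of M06-2X/def2-TZVP shifts the formyl member's reaction energy by +1.9 kcal/mol and the 3-(trifluoromethyl)phenyl member's by +2.0 kcal/mol: the difference goes from -2.4 kcal/mol to -2.3 kcal/mol, a change of 0.1 kcal/mol.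

Within the class (155 counted pairs from 130 reactions), a pair's difference changes by a median of 0.3 kcal/mol, against 1.7 kcal/mol for a reaction energy alone, both as sizes; in eight pairs out of ten the change is 0.5 kcal/mol or less; a lower member can be named at M06-2X/def2-TZVP in 96 pairs: at ωB97M-V/def2-TZVP the same member is lower in 83, the other in none, and the call is too close in 13; the pairs counted for the class include this pair.

For a pair of the class that was not counted, carry the difference at M06-2X/def2-TZVP over unchanged; eight times out of ten the difference at ωB97M-V/def2-TZVP lies within 0.5 kcal/mol of that; in 83 of the 96 ranked pairs the lower member stays the same; for a single reaction energy the median shift is 1.7 kcal/mol: at least twice a difference's 0.3 kcal/mol; the counts compare one setting with the other and give no verdict on either level.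

Held against that rule, this pair's difference changes by 0.1 kcal/mol, within the rule's 0.5 kcal/mol; the ranking is the same both times: the 3-(trifluoromethyl)phenyl member lies lower at M06-2X/def2-TZVP and at ωB97M-V/def2-TZVP.

How often such an estimate holds was counted on some computed cases of the class; for further cases it may hold less often.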